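In the reactant `c1coc([C:6]2([N+:1](=[O:9])[O-:5])CCCCC[CH2:2]2)c1`, a nitro group and a furan ring sit on the same ring carbon, C6, which carries no hydrogen. The nitrogen of the nitro group, N1, is drawn with a formal positive charge, double-bonded to O9 and single-bonded to O5, which bears the formal negative charge. The furan ring is attached to C6 through the carbon next to its oxygen. The neighbouring ring carbon, C2, is a methylene group carrying H2 and a second hydrogen. The carbocycle has seven members, C6 and C2 among them. The reaction as drawn is `c1coc([C:6]2([N+:1](=[O:9])[O-:5])CCCCC[CH2:2]2)c1>>[O:9]=[N:1][OH:5].c1coc([C:6]2=[CH:2]CCCCC2)c1`. As drawn, from left to right, this step is a five-centre loss of nitrous acid from a nitroalkane. The H2-C2 bond breaks, and H2 passes to O5, where the new H2-O5 bond forms. The C6-N1 bond breaks, which detaches N1 with both of its oxygens from the ring. In the same step, C2-C6 rises to a double bond. Two molecules result. One is nitrous acid, `[O:9]=[N:1][OH:5]`, in which O5 now bears the former H2 and the formal charges of N1 and O5 are gone. The other is the cycloheptene `[CH:2]1=[C:6](c2ccco2)CCCCC1`, whose new double bond joins C6, now bearing the furan ring as its only substituent, to C2, now bearing one hydrogen. Geometries from B3LYP-D3(BJ)/def2-SVP; on them electronic energies in the gas phase, barriers from the reactant at its lowest located minimum. At M06-2X/def2-TZVP this step's barrier is 39.3 kcal/mol, at ωB97M-V/def2-TZVP 38.4 kcal/mol: a move by -0.9 kcal/mol. The class's own record, 94 steps computed alike: a median move of -1.5 kcal/mol, eight of ten from -1.8 kcal/mol to -1.0 kcal/mol: this step lies over the upper end of that span. Take the barrier at M06-2X/def2-TZVP of a next step computed alike and add the median of its class; the barrier at ωB97M-V/def2-TZVP should lie within 0.5 kcal/mol of that: among the steps counted the allowance covered eight of ten or more. The bare distance between this step's two barriers is 0.9 kcal/mol; the class's median added gives a sum of 37.8 kcal/mol, 0.6 kcal/mol away: outside the allowance. This step is one of the 94 steps counted.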